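`Fc1cccc([N:4]=[N+:2]=[N-:7])c1.COC(=O)[CH:9]=[CH2:8]`

Notes to self, azide step. The ring to keep in view has five atoms: at the saddle point the reacting atoms N4, N2, N7, C8 and C9 form it, in this reaction: `Fc1cccc([N:4]=[N+:2]=[N-:7])c1.COC(=O)[CH:9]=[CH2:8]>>COC(=O)[C@H:9]1[N:4](c2cccc(F)c2)[N:2]=[N:7][CH2:8]1`. The step drawn here, read from left to right, is a 1,3-dipolar cycloaddition of an azide to an alkene.

Left side first. In the azide `[N-:7]=[N+:2]=[N:4]c1cccc(F)c1` the three nitrogens make a chain: N4 carries the fluorinated benzene ring, N2 stands in the middle with the formal plus charge, and N7 is the end atom with the formal minus charge. In the alkene `[CH2:8]=[CH:9]C(=O)OC`, C9 carries the ester group and C8 is the methylene end of the double bond. Now the right side, `COC(=O)[C@@H:9]1[CH2:8][N:7]=[N:2][N:4]1c1cccc(F)c1`, where a five-membered ring is drawn. N4-C9 forms and N7-C8 forms. C9-C8 drops to a single bond, and N4-N2 drops to a single bond.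

The saddle point and the minima on both sides were optimised at B3LYP-D3(BJ)/def2-SVP, and each of the other two levels is a single point on those geometries. What is open: how high is the saddle point above the separated molecules at each level, and what does each level give for the whole step from the two reactants to the ring?

Here the level is B3LYP-D3(BJ)/def2-SVP in the gas phase, energies are told in electronic energy and a barrier is measured from the separated molecules, save where something else is named. For the geometry's own level, the calculation has a 9.3 kcal/mol barrier at B3LYP-D3(BJ)/def2-SVP in the gas phase, in electronic energy, above the separated molecules. The first single point gives a 17.8 kcal/mol barrier at B3LYP/6-31G(d)//B3LYP-D3(BJ)/def2-SVP in the gas phase, in electronic energy, above the separated molecules. The second single point comes out with a 14.3 kcal/mol barrier at M06-2X/6-311+G(d,p)//B3LYP-D3(BJ)/def2-SVP in the gas phase, in electronic energy, above the separated molecules.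

Now the other end of the path, the ring against the two reactants. The geometry's own level has a reaction energy of -26.5 kcal/mol at B3LYP-D3(BJ)/def2-SVP in the gas phase, in electronic energy, between the separate, relaxed molecules of the two sides. The first single point has a reaction energy of -20.1 kcal/mol at B3LYP/6-31G(d)//B3LYP-D3(BJ)/def2-SVP in the gas phase, in electronic energy, between the separate, relaxed molecules of the two sides. The second single point has a reaction energy of -29.5 kcal/mol at M06-2X/6-311+G(d,p)//B3LYP-D3(BJ)/def2-SVP in the gas phase, in electronic energy, between the separate, relaxed molecules of the two sides.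

Last, the barrier shifts against the geometry's own level, in the same order of levels. For the first single point, in electronic energy in the gas phase, the change from B3LYP-D3(BJ)/def2-SVP to B3LYP/6-31G(d)//B3LYP-D3(BJ)/def2-SVP raises the barrier, counted from the separated molecules, by 8.5 kcal/mol. For the second single point, in electronic energy in the gas phase, the change from B3LYP-D3(BJ)/def2-SVP to M06-2X/6-311+G(d,p)//B3LYP-D3(BJ)/def2-SVP raises the barrier, counted from the separated molecules, by 5.0 kcal/mol.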